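What do the two structures of this step show, and which bonds change between them?

Start with the groups that sit on the reacting atoms, which you can read straight off the drawing: `C[S@@:2](=O)[O:9][CH2:4][C:5]#[C:7]c1c(F)c(F)c(F)c(F)c1F>>C[S@@:2](=O)(=[O:9])[C:7](c1c(F)c(F)c(F)c(F)c1F)=[C:5]=[CH2:4]`. The step drawn here, read from left to right, is a [2,3] rearrangement of a propargyl sulfinate to an allenyl sulfone.

In the reactant, S2 carries a methyl group, a doubly bonded oxygen and the singly bonded O9. O9 links the sulfur to C4, a methylene carbon. C4 is attached to C5, and C5 is joined by a triple bond to C7. C7 bears a pentafluorophenyl group, a benzene ring with a fluorine on each of its five free positions. C5 carries no hydrogen and no substituent of its own.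

In the product, S2 carries the methyl group, two doubly bonded oxygens and C7. C7 bears the pentafluorophenyl group as well as S2, and it is double-bonded to C5, which is double-bonded in turn to C4, now a methylene end. The three carbons C7, C5 and C4 make up the allene chain.

Between the two sides, C7-S2 forms and C4-O9 breaks. C5-C4 rises to a double bond, O9-S2 rises to a double bond, and C7-C5 drops from a triple to a double bond. At the saddle point the reacting atoms S2, O9, C4, C5 and C7 form a ring of five atoms.

Nothing was optimised in a solvent model: the gas-phase geometries are kept, and the energy in such a model is computed on them as they are; the zero of every barrier is the reactant at its lowest located minimum; the barriers told here are electronic energies, all at B3LYP-D3(BJ)/def2-SVP. The barrier of this step is 35.6 kcal/mol in the gas phase, 34.1 kcal/mol in a conductor-like polarizable continuum model of toluene, and the shift is -1.5 kcal/mol. In the class as counted, 79 steps, the shifts centre on a median of -1.0 kcal/mol, with eight of ten inside -1.6 kcal/mol to -0.7 kcal/mol; this step is one of the counted; it lies within that span. With a further step of the class in view, the class's rule gives that step's barrier in the conductor-like model of toluene as the one in the gas phase less 1.0 kcal/mol; the margin that goes with the estimate is 0.6 kcal/mol (so far does the span reach from its median); the margin speaks of the shift alone and leaves open whether the continuum model is right; more than half of the median shift is margin here (0.6 kcal/mol of 1.0 kcal/mol): the direction carries to a further step, the size much less so. Taking this step as the case, 35.6 kcal/mol less 1.0 kcal/mol is 34.6 kcal/mol, beside 34.1 kcal/mol computed in the conductor-like model of toluene; the gap, 0.5 kcal/mol, lies inside the margin; the barrier in the gas phase, left as it is, lies 1.5 kcal/mol from the value computed in the conductor-like model of toluene. A basis as small as def2-SVP describes oxidised sulfur poorly. On the same geometries the more reliable ωB97M-V/def2-TZVP gives this step a gas-phase barrier of 28.0 kcal/mol.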